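Which groups sit at the reacting atoms of the step `N#Cc1ccc([C@@H:3]2[CH:1]=[CH:7][CH2:6][C:8](=O)[O:4]2)cc1>>N#Cc1ccc(/[CH:3]=[CH:1]\[CH:7]=[CH2:6])cc1.O=[C:8]=[O:4]`, and which bonds change between which atoms?

C3 bears a hydrogen and a benzene ring whose cyano group stands para to C3; its neighbours in the reactant's ring are O4 and the alkene carbon C1. C8 is the carbonyl carbon of the ester group, bonded to O4, to the carbonyl oxygen and to the methylene carbon C6.

As drawn, from left to right, this step is a retro-hetero-Diels-Alder loss of carbon dioxide from a 3,6-dihydro-2-pyranone to a diene.

The ring of the reactant has six members, in the order C3, C1, C7, C6, C8, O4, and its one carbon-carbon double bond is C7-C1. C3 is a stereocentre as drawn. Two bonds break: C6-C8 and C3-O4. C8 departs with both of its oxygens as carbon dioxide, `O=[C:8]=[O:4]`, and O4-C8 rises to a double bond there. The four carbons C3, C1, C7 and C6 remain as a chain in the diene `[CH2:6]=[CH:7]/[CH:1]=[CH:3]\c1ccc(C#N)cc1`, with the benzene ring at C3 and a methylene end at C6. Along this chain, C1-C3 rises to a double bond, C6-C7 rises to a double bond, and C7-C1 drops to a single bond. C3 is a stereocentre no longer, and the drawn diene has the benzene ring and C7 cis across C1-C3.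

The zero of every barrier is the reactant at its lowest located minimum; the level is B3LYP-D3(BJ)/def2-SVP throughout, and the kind of energy is electronic; a solvent model enters by single points alone, on the geometries optimised in the gas phase.

This step's barrier stands at 35.9 kcal/mol in a conductor-like polarizable continuum model of acetonitrile and at 36.5 kcal/mol in the SMD (solvation model based on density) continuum model of acetonitrile; that makes a shift of +0.6 kcal/mol.

With 493 steps of this class counted, a median shift of +0.7 kcal/mol is found, and a span of +0.3 kcal/mol to +1.1 kcal/mol for eight of ten; this step, itself counted, lies within that span.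

Should a further step of the class come up, add 0.7 kcal/mol to the value in the conductor-like model of acetonitrile, and the result estimates that step's barrier in the SMD model of acetonitrile, the margin being 0.4 kcal/mol, the span's greatest distance from the median; the margin is as wide as the shift scatters in the class and says nothing of a model's accuracy; with 0.4 kcal/mol of margin on 0.7 kcal/mol, eight cases of ten share the sign of the shift, while its size runs from +0.3 kcal/mol to +1.1 kcal/mol.

On the present step 35.9 kcal/mol plus 0.7 kcal/mol comes out at 36.6 kcal/mol, and the calculation in the SMD model of acetonitrile has 36.5 kcal/mol; the two lie 0.1 kcal/mol apart, inside the margin; had nothing been added, 0.6 kcal/mol would lie between the two. On the same geometries the more reliable ωB97M-V/def2-TZVP puts this step's gas-phase barrier 8.0 kcal/mol higher than B3LYP-D3(BJ)/def2-SVP does.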